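Let us start with what is drawn. In `[H]/N=[C:3](\N)[N:4](N)C/[C:7](C)=[N:5]\[H]` the nitrogen N4 carries an amino group, a methylene group and the amidine carbon C3. C3 in turn bears an amino group and an imine nitrogen with its hydrogen. The methylene group leads on to C7, which holds a methyl group and is doubly bonded to N5, itself an imine nitrogen with one hydrogen.

Now the product, `[H]/N=[C:3](\N)[NH:5][C:7]1(C)C[N:4]1N`. The amidine carbon has moved from one nitrogen to the other. N4-C3 breaks and C3-N5 forms. N4-C7 forms as well, and with the methylene carbon between these two atoms a ring of three atoms closes in the product. C7-N5 drops to a single bond. At the saddle point the reacting atoms C3, N4, C7 and N5 form a ring of four atoms.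

We have one set of geometries, found at B3LYP-D3(BJ)/def2-SVP, and single points at two further levels on top of them. Before any energy we fix the convention: barriers are counted from the minimum at the reactant end of the path; unless something else is named they are given in electronic energy, in the gas phase, at B3LYP-D3(BJ)/def2-SVP.

What is open? How far does the barrier move when the dispersion term is left out? How far does it move when we go over to ωB97M-V/def2-TZVP? And how high is it at each level?

We take the shifts in that order. For the dispersion term the calculation gives this much: at B3LYP-D3(BJ)/def2-SVP, in electronic energy, the D3(BJ) dispersion term moves the barrier, counted from the minimum at the reactant end of the path, by 0.8 kcal/mol, which counts as about the same. For the other level the calculation tells us that, set against B3LYP-D3(BJ)/def2-SVP, ωB97M-V/def2-TZVP//B3LYP-D3(BJ)/def2-SVP lowers the barrier, counted from the minimum at the reactant end of the path, by 3.5 kcal/mol, both in electronic energy in the gas phase.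

Now the barriers themselves. According to the calculation, the barrier in electronic energy above the minimum at the reactant end of the path in the gas phase, always with the saddle point and the minima on both sides as optimised at B3LYP-D3(BJ)/def2-SVP, comes to 69.0 kcal/mol at B3LYP-D3(BJ)/def2-SVP, 69.8 kcal/mol at B3LYP/def2-SVP and 65.5 kcal/mol at ωB97M-V/def2-TZVP.

That leaves the energy between the two ends of the path. At the geometry's own level the calculation gives a reaction energy in electronic energy between the minima at the two ends of the path at B3LYP-D3(BJ)/def2-SVP in the gas phase that comes to 17.9 kcal/mol. With the dispersion term left out we find a reaction energy in electronic energy between the minima at the two ends of the path at B3LYP/def2-SVP//B3LYP-D3(BJ)/def2-SVP in the gas phase that comes to 17.3 kcal/mol. And the third level gives a reaction energy in electronic energy between the minima at the two ends of the path at ωB97M-V/def2-TZVP//B3LYP-D3(BJ)/def2-SVP in the gas phase that comes to 14.6 kcal/mol.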